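Student: What does the barrier of this pyrrole ring closure come to in two kinds of calculation, and what do I allow for on a next step of its kind?

Tutor: Start with the groups at the reacting atoms in `N[c:3]1[nH][cH:7][cH:4][cH:5]1>>N[C:3]12N[CH:7]1[CH:4]=[CH:5]2`: the amino group sits on C3, and the ring nitrogen with its hydrogen stands next to both C3 and C7. The steps classed with this one are steps that start from one molecule, taken from two public data sets and computed anew; they share one pattern of bonds with it: a carbon-carbon bond forms, an aromatic carbon-carbon bond becomes a double bond, two aromatic carbon-carbon bonds become single bonds and two aromatic carbon-nitrogen bonds become single bonds. The sorting looks at the changing bonds and at which of them share an atom, at nothing beyond in the molecule; the members hold up to 9 non-hydrogen atoms. The reactant, `N[c:3]1[cH:5][cH:4][cH:7][nH]1`, is an aminopyrrole: a five-membered ring of four carbons and one nitrogen, with a hydrogen on each ring atom except C3. The new bond is C3-C7, between the two carbons that flank the ring nitrogen. C3-C5 drops to a single bond, C7-C4 drops to a single bond, and C5-C4 rises to a double bond. The product, `N[C:3]12[CH:5]=[CH:4][CH:7]1N2`, is bicyclic: a new three-membered ring of C3, C7 and the nitrogen shares the C3-C7 bond with a new four-membered ring of C3, C7, C4 and C5. C3 now bears the amino group, the ring nitrogen, C7 and C5, while C7 bears one hydrogen, the ring nitrogen, C3 and C4. Counted from the minimum at the reactant end of the path: electronic energies, gas phase, geometries from B3LYP-D3(BJ)/def2-SVP throughout. From B3LYP-D3(BJ)/def2-SVP to ωB97M-V/def2-TZVP this step's barrier goes from 98.7 kcal/mol to 96.0 kcal/mol: by -2.7 kcal/mol. The 60 steps of its class computed alike show -2.7 kcal/mol in the median for that change, eight of ten between -3.5 kcal/mol and -1.8 kcal/mol: this step lies inside that span. For a next step computed alike expect the barrier at ωB97M-V/def2-TZVP within 0.9 kcal/mol of its barrier at B3LYP-D3(BJ)/def2-SVP plus the class's median: in the class itself that held for eight of ten or more of the steps. If nothing is added, this step's barrier at B3LYP-D3(BJ)/def2-SVP is 2.7 kcal/mol off the one at ωB97M-V/def2-TZVP; the class's median added gives a sum of 96.0 kcal/mol, 0.0 kcal/mol away: within the allowance. This step belongs to the 60 steps counted.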